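The forecaster saw the structures alone: `[n:8]1c(C#N)cnc(N(C(N2CCCc3c2nc(cc3)C=O)=O)C[CH:6]=[CH2:7])[c:5]1>>c1c2CCCN(C(N3C[CH:6][CH2:7][c:5]4[n:8]c(cnc34)C#N)=O)c2nc(c1)C=O`. The forecaster thought of an aryl radical at C5 that should be very reactive toward the alkene. It reasoned that additions of this kind should release a lot of energy and need only a small intrinsic barrier. The forecaster argued that the cyano-bearing ring should make C5 an electrophilic radical, and that this should favour attack on the alkene. It thought the neighbouring ring nitrogen N8 should make the radical somewhat more reactive as well. Attack at the unsubstituted end of the alkene, C7, was expected to be easy.

The tether was expected to charge a price. The forecaster reasoned that the short chain would have to bring C7 into the plane of the radical orbital. The alkene orbital would have to line up with that orbital too. The forecaster expected the urea to add a further cost, since the allyl group would have to rotate toward C5. It concluded that the barrier should stand above that of the same addition between two separate molecules. The forecaster expected an early transition state with a long forming bond between C7 and C5. It thought the tether might compress that bond slightly.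

What happens here is an attack of an aryl radical on an allyl group that closes a six-membered ring. In the reactant, the allyl group and the urea carbonyl share one nitrogen, and that nitrogen sits on the ring carbon next to C5. The cyano group stands on the ring carbon next to N8. The far half of the urea, with its aldehyde, is drawn the same on both sides. C7-C5 forms and closes the new ring. C7-C6 turns into a single bond in the product, where C7 is a methylene group and C6 carries the unpaired electron.

Gas-phase electronic energy is meant, counted from the path's first minimum. Both energies and geometries were taken from a neural network potential named OrbMol v2. The ring closure has a barrier that comes to 8.4 kcal/mol. The blind forecast of 8.0 kcal/mol for the barrier turned out 0.4 kcal/mol too low. The step as a whole carries a -35.6 kcal/mol reaction energy between the two end minima. The path was traced from a single starting conformer.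

Now the geometry. The old alkene bond appears in the calculation with a C7-C6 distance of 1.32 Å in the path's first minimum, C7-C6 at 1.35 Å at the transition state and C7-C6 at 1.49 Å in the path's last minimum. The ring bond beside the radical carbon comes out with an N8-C5 separation of 1.26 Å at the path's start, N8-C5 at 1.28 Å in the transition state and N8-C5 at 1.31 Å at the path's end. For the new bond, the optimised structures give a C7-C5 length of 1.50 Å at the product end of the path and C7-C5 at 2.28 Å in the transition structure. The forecast of 2.30 Å for C7-C5 ended up 0.02 Å too long. The potential approximates ωB97M-V/def2-TZVPD.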